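Which bonds have to be made and broken in `COC(=O)[CH:3]=[N+:5]=[N-:1].CC(=O)[C:2]#[CH:7]>>COC(=O)[C@H:3]1[N:5]=[N:1][CH:7]=[C:2]1C(C)=O`? Two new bonds form, C3-C2 and N1-C7, and no bond breaks outright. What happens to the bonds that stay? C3-N5 drops to a single bond, and C2-C7, a triple bond on the left of the arrow, drops to a double bond. N5-N1 is drawn as a double bond on both sides of the arrow, so the drawing alone tells you nothing about that bond.

Now take the partners one at a time. Who is who on the left? You have a diazo ester, with a chain of three atoms: C3, N5 and N1. N5 bears a formal plus charge and N1 a formal minus charge, and C3 carries one hydrogen and the methyl ester group. Its partner is a terminal alkyne, where C7 carries the hydrogen and C2 carries the acetyl group.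

Where do the ends of the chain go? C3 bonds to C2, the carbon with the acetyl group, and N1 bonds to C7, the carbon with the hydrogen. Follow the atoms round the product and you count a ring of five: C3, N5, N1, C7 and C2.

What does that product look like? The formal charges are gone, and N5 and N1 are joined by a double bond inside the ring. C3 now has four bonds, to its hydrogen, the ester group, N5 and C2. C2 and C7 form the carbon-carbon double bond of the ring, and the acetyl group stays on C2, so the two carbonyl groups stand on neighbouring ring atoms, C3 and C2.

What lies between the two ends of the path? A saddle point, where the reacting atoms form a ring of five atoms. How high is it?

No structure was relaxed in a solvent: each number there rests on single points at the gas-phase geometries and is set against the gas phase; energies are electronic, at B3LYP-D3(BJ)/def2-SVP, the barrier counted from the complex of the two partners; 0.5 kcal/mol or less counts as about the same. In the calculation, this step has a barrier of 20.9 kcal/mol in the gas phase. In acetonitrile the conductor-like model lowers the barrier by 1.2 kcal/mol and SMD lowers it by 2.1 kcal/mol. In toluene the conductor-like model lowers the barrier by 0.6 kcal/mol and SMD lowers it by 1.4 kcal/mol. Of the two solvents in the conductor-like model, acetonitrile gives the lower barrier, by 0.6 kcal/mol. By charge is meant the IAO charge. The labelled atoms are C3, N5 and N1 of the diazo chain and C2 and C7 of the triple bond, and at them C3-C2 and N1-C7 form, C3-N5 drops to a single bond and C2-C7 drops to a double bond. The labelled atoms bear 0.18 e less charge, whatever its sign, at the transition state than at the reactant end of the path. Take 100 steps computed alike whose labelled atoms bear over 0.10 e less charge, signs aside, at the transition state: acetonitrile in the conductor-like model lowers the barrier in 31 of them, leaves it about the same in 35 and raises it in 34; this step is among the 31 with the lower barrier; in SMD acetonitrile lowers this step's barrier.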